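Which bonds have to be made and broken when `F[C:4]1=[CH:2][CH2:1][CH2:9]1>>F[C:4]([CH:2]=[CH2:1])=[CH2:9]` runs from left to right?

The bond to be broken is C1-C9, the single bond between the two methylene carbons of the ring. As drawn, from left to right, this step is an electrocyclic ring opening of a cyclobutene.

Let us go through the left-hand molecule slowly, atom by atom. It holds a ring of four carbons, joined in the order C1, C2, C4, C9 and back to C1. The ring has one double bond, between C2 and C4. C4 bears the fluorine, the one substituent on the ring, and C2 bears one hydrogen. C1 and C9 are methylene carbons with two hydrogens each. C1 is bonded to C2 on one side, C9 is bonded to C4 on the other, and C1 and C9 are bonded to each other.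

Now take the bonds one at a time. C1-C9 breaks, and it is the one bond on the list that is lost outright. No two atoms that were apart become bonded here, so the remaining changes lie in the bonds of the same carbon skeleton. C2-C4 drops to a single bond. C1-C2 rises to a double bond, and C4-C9 rises to a double bond as well. All the hydrogens and the fluorine stay on the carbons that held them.

The right-hand molecule is an open chain with two new double bonds, one at each end, and C1 and C9 are now its two methylene ends, with the fluorine on the inner carbon C4.

Barriers from the reactant at its lowest located minimum, in electronic energy, in the gas phase, on geometries optimised at B3LYP-D3(BJ)/def2-SVP. The barrier of this step: 36.3 kcal/mol at B3LYP/def2-SVP; 35.9 kcal/mol at B3LYP-D3(BJ)/def2-SVP; the move, -0.4 kcal/mol. That move has a median of -0.7 kcal/mol in its class (208 steps computed alike) and runs from -1.0 kcal/mol to +0.1 kcal/mol in eight of ten: this step lies inside that span. For a next step of this class computed alike: add the class's median to the barrier at B3LYP/def2-SVP and allow for 0.8 kcal/mol: so near the sum came to the barrier at B3LYP-D3(BJ)/def2-SVP in eight of ten or more of these steps. Tried on this step: 35.6 kcal/mol expected, 35.9 kcal/mol found at B3LYP-D3(BJ)/def2-SVP: off by 0.3 kcal/mol, inside the allowance.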